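Note to self on this pair, starting from the drawing: `CC(C)/[CH:7]=[S+:2]/[O-:8].C/[CH:4]=[CH:5]/C>>CC(C)[C@@H:7]1[S:2][O:8][C@@H:5](C)[C@@H:4]1C`. The dipole, `CC(C)/[CH:7]=[S+:2]/[O-:8]`, has an isopropyl group on C7, with S2 in the middle and O8 at the end of the chain. The alkene `C/[CH:4]=[CH:5]/C` carries a methyl group on C4 and another on C5. C7-C4 and O8-C5 are the two new bonds, and the drawn product is a five-membered ring with S2 bonded to O8.

The second member changes one thing: the group on C5 is trifluoromethyl, in `C/[CH:4]=[CH:5]/C(F)(F)F`, and C4 keeps its methyl group. The change sits directly on C5, an atom that takes a new bond, and next to C4, an end of the other new bond.

The forecaster reasoned that the trifluoromethyl group would pull electron density out of the double bond. That, the forecaster thought, should make C5 a better target for the negatively charged O8, which is probably mistaken, as a trifluoromethyl group normally makes the far carbon, here C4, the electrophilic end. The forecaster expected the trifluoromethyl member to have the lower barrier and guessed at the gap between the two barriers.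

The level is ωB97M-V/def2-TZVP//B3LYP-D3(BJ)/def2-SVP in the gas phase and the energies are given in electronic energy, unless something else is named; a barrier is counted from the separated molecules. On the direction of the effect: the blind forecast that the trifluoromethyl member would have the lower barrier does not hold: the barrier in electronic energy above the separated molecules at ωB97M-V/def2-TZVP//B3LYP-D3(BJ)/def2-SVP in the gas phase for the trifluoromethyl member, 21.7 kcal/mol, is higher than that for the methyl member, 19.7 kcal/mol. The blind forecast of 3.0 kcal/mol for the gap by which the trifluoromethyl member would lie below the other, both barriers taken in electronic energy above the separated molecules at ωB97M-V/def2-TZVP//B3LYP-D3(BJ)/def2-SVP in the gas phase, came out 5.0 kcal/mol too large. Laid out from one member to the other, the barrier in electronic energy above the separated molecules at ωB97M-V/def2-TZVP//B3LYP-D3(BJ)/def2-SVP in the gas phase of the trifluoromethyl member lies 2.0 kcal/mol above that of the methyl member. The far end of the path comes next: the reaction energy in electronic energy between the separate, relaxed molecules of the two sides at ωB97M-V/def2-TZVP//B3LYP-D3(BJ)/def2-SVP in the gas phase for the methyl member, -35.7 kcal/mol, is lower than that for the trifluoromethyl member, -33.4 kcal/mol. Beside these stands a second pair of barriers: the barrier in electronic energy above the separated molecules at B3LYP-D3(BJ)/def2-SVP in the gas phase for the methyl member, 8.7 kcal/mol, and that for the trifluoromethyl member, 9.6 kcal/mol, are about the same.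

Now the two transition states, where the reacting atoms form a ring of five atoms in each member. By bond order is meant the Wiberg bond order in the IAO basis, by charge the IAO charge, at B3LYP-D3(BJ)/def2-SVP. The transition state is early in both members. The change was made on C5, and the bond to look at is the one that ends there. For O8-C5, O8-C5 at the transition state of the trifluoromethyl member, 2.11 Å, is shorter than that bond at the transition state of the methyl member, 2.23 Å. The other new bond, C7-C4, comes next, along with its two carbons: the two members are about the same in the C7-C4 distance, the charge on C7 and the charge on C4, all at the transition state.

That leaves the two ends of O8-C5. At the carbon end, the charge on C5 at the transition state of the methyl member, -0.03 e, is more positive than that at the transition state of the trifluoromethyl member, -0.12 e. At the oxygen end, the charge on O8 at the transition state of the trifluoromethyl member, -0.69 e, is more positive than that at the transition state of the methyl member, -0.73 e.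

Does the charge on O8 go along with the barrier here?

In this pair the lower barrier in electronic energy above the separated molecules at ωB97M-V/def2-TZVP//B3LYP-D3(BJ)/def2-SVP in the gas phase goes with the more negative charge on O8 at the transition state.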